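`CC(=O)[N:4]=[S@:6](c1ccc([N+](=O)[O-])cc1)[CH2:8][CH:9]=[CH2:1]`

Sulfur S6 of the reactant carries a para-nitrophenyl ring, a double bond to N4 and the methylene carbon C8 of an allyl chain, and N4 carries an acetyl group: `CC(=O)[N:4]=[S@:6](c1ccc([N+](=O)[O-])cc1)[CH2:8][CH:9]=[CH2:1]>>CC(=O)[N:4]([CH2:1][CH:9]=[CH2:8])[S:6]c1ccc([N+](=O)[O-])cc1`. As drawn, from left to right, this step is a [2,3] rearrangement of an allyl sulfilimine to an N-allyl sulfenamide. The allyl chain runs from C8 through the methine carbon C9 to the terminal methylene carbon C1, and the carbon-carbon double bond of the reactant lies between C9 and C1. The acetyl group places a carbonyl carbon directly on N4, and that carbon also bears a methyl group. The nitro group stands on the benzene ring opposite the ring carbon bound to S6, and S6 is drawn with a defined configuration. At the two ends of the allyl chain, C8-S6 breaks and C1-N4 forms. Within the chain, C1-C9 drops to a single bond and C9-C8 rises to a double bond. The link between nitrogen and sulfur, drawn double in the reactant, is drawn single in the product `[CH2:8]=[CH:9][CH2:1][N:4]([S:6]c1ccc([N+](=O)[O-])cc1)C(C)=O`. In that sulfenamide, N4 bears three single bonds, to the acetyl carbon, to S6 and to C1, and S6 bears two groups, N4 and the para-nitrophenyl ring, with no configuration drawn. The new terminal methylene group is C8. Electronic energies in the gas phase, barriers from the reactant at its lowest located minimum; both levels on geometries from B3LYP-D3(BJ)/def2-SVP. Between B3LYP-D3(BJ)/def2-SVP and ωB97M-V/def2-TZVP this step's barrier moves by +7.9 kcal/mol: from 13.6 kcal/mol to 21.5 kcal/mol. In its class the 70 steps computed alike have a median move of +10.6 kcal/mol; eight of ten are found in the span from +9.0 kcal/mol to +12.0 kcal/mol: this step lies under the lower end of that span. Take what B3LYP-D3(BJ)/def2-SVP gives for the barrier of a next step computed alike, add the class's median, and the result estimates the ωB97M-V/def2-TZVP barrier within an allowance of 1.6 kcal/mol: it held in eight of ten or more of these steps. With no median added, this step's two barriers, 13.6 kcal/mol and 21.5 kcal/mol, are 7.9 kcal/mol apart; once the median is added the distance is 2.7 kcal/mol (the sum: 24.2 kcal/mol): outside the allowance. The 70 steps counted include this step.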